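`CO[C:1]1=[CH:7][CH2:4][O:2][C:9](=O)[CH2:6]1`

A methoxy group sits on C1, one end of the one carbon-carbon double bond of the ring, and C7, the other end, carries a single hydrogen. C9 is the carbonyl carbon of a cyclic ester: it bears an exocyclic oxygen and is joined to the ring oxygen O2 and to the methylene carbon C6. C6 links C9 to C1, and the second methylene carbon, C4, links C7 to O2. The ring has six members, five carbons and one oxygen. The step as drawn is `CO[C:1]1=[CH:7][CH2:4][O:2][C:9](=O)[CH2:6]1>>CO[C:1]([CH:7]=[CH2:4])=[CH2:6].O=[C:9]=[O:2]`. The right-hand side holds two molecules: a four-carbon diene that keeps the methoxy group, and carbon dioxide. C9 leaves with O2 and the carbonyl oxygen, and these are the three atoms of carbon dioxide. The ring has to give up its two links to that fragment: C6-C9 breaks and C4-O2 breaks. These two bonds flank O2-C9, and the four carbons C6, C1, C7 and C4 form the remaining arc of the ring. O2-C9 rises to a double bond, which gives the departing carbon two carbon-oxygen double bonds. C6 and C4 each part from a ring neighbour and pair up with the carbon next to them: C6-C1 rises to a double bond, and C7-C4 rises to a double bond. C1-C7 drops to a single bond, the one that joins the two double bonds of the diene. The methoxy group stays on C1, now an inner carbon of the diene, and C6 and C4 end as its two methylene ends. All six bonds of the ring change in this step, which is the reverse of a Diels-Alder addition of carbon dioxide across the diene. How high is the saddle point of this fragmentation? Energies are electronic, at B3LYP-D3(BJ)/def2-SVP; the barrier is counted from the minimum at the reactant end of the path; each number in a solvent rests on single points at the gas-phase geometries and is set against the gas phase; 0.5 kcal/mol or less counts as about the same. The calculation gives the fragmentation a barrier of 28.8 kcal/mol in the gas phase. With the conductor-like model, acetonitrile lowers the barrier by 4.5 kcal/mol; toluene lowers it by 2.3 kcal/mol. With SMD, acetonitrile lowers the barrier by 3.4 kcal/mol; toluene lowers it by 1.4 kcal/mol. For acetonitrile SMD leaves the barrier 1.1 kcal/mol above the conductor-like model's, the larger of the two gaps between the models. The charges are IAO charges. The labelled atoms are C1, C7, C4, O2, C9 and C6, the atoms of the ring as drawn; at them C6-C9 and C4-O2 break, C6-C1, C7-C4 and O2-C9 rise to double bonds, and C1-C7 drops to a single bond. The labelled atoms bear 0.31 e more charge, whatever its sign, at the transition state than at the reactant end of the path. Take 100 steps computed alike whose labelled atoms bear over 0.10 e more charge, signs aside, at the transition state: acetonitrile in the conductor-like model lowers the barrier in 64 of them, leaves it about the same in 20 and raises it in 16; this step is among the 64 with the lower barrier; in SMD acetonitrile lowers this step's barrier.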